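The exam question: in `C=C[C:5]#[N+:4][O-:9].C[C:3](C(F)(F)F)=[O:6]>>C=C[C:5]1=[N:4][O:9][C@:3](C)(C(F)(F)F)[O:6]1`, which bonds have to be made and broken between the labelled atoms, and what does the step come to in energy?

As drawn, from left to right, this step is a 1,3-dipolar cycloaddition of a nitrile oxide to a carbonyl group.

Two bonds have to be made, C5-O6 and O9-C3, and each joins an atom of one molecule to an atom of the other. The left side holds two molecules. The nitrile oxide carries a vinyl group on C5; C5-N4 is drawn as a triple bond, with a formal positive charge on N4 and a formal negative charge on O9. The other molecule is a ketone whose carbonyl carbon C3 bears a methyl group and a trifluoromethyl group, with O6 as the carbonyl oxygen. The right side holds one molecule, a five-membered ring of C5, N4, O9, C3 and O6. In the ring, C5-N4 is drawn as a double bond. O6-C3 drops to a single bond. The formal charges on N4 and O9 are absent from the product. C3 now holds four different groups, the methyl group, the trifluoromethyl group, O6 and O9, and it is a stereocentre, drawn as one of its two mirror forms.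

Both reaction energies are taken between the separate, relaxed molecules of the two sides, the reactant side's energy being taken off the product side's; in this class two molecules become one; the level is B3LYP-D3(BJ)/def2-SVP in the gas phase, for geometries and harmonic frequencies too. This step's reaction energy: -37.0 kcal/mol in electronic energy, -33.2 kcal/mol with zero-point energy; the correction is +3.8 kcal/mol. Joining two molecules into one turns part of their free motion into vibrations; each vibration holds zero-point energy even at absolute zero, and the product side carries more of that energy. Leaving the class aside and counting all 22,029 computed steps in which two molecules become one, none larger than 28 non-hydrogen atoms, +4.5 kcal/mol is the median correction, and from +3.4 kcal/mol to +5.6 kcal/mol lie four in five; so a step of no known class is estimated by its electronic reaction energy plus 4.5 kcal/mol, with 1.1 kcal/mol as the margin. That margin comes from the classes counted, most of them cycloadditions, and holds less often outside them. Narrowed to this class (73 counted steps) the median correction is +3.8 kcal/mol and four in five fall between +3.1 kcal/mol and +4.8 kcal/mol; the step told here stands inside that range. The finer rule puts the reaction energy with zero-point energy of a further step of the class at its electronic reaction energy plus 3.8 kcal/mol, margin 1.0 kcal/mol (how far that range reaches from its median); both margins are on the correction between the two kinds of energy, neither on the level's own error. Here the rule by the count of molecules yields -32.5 kcal/mol and the calculation -33.2 kcal/mol: a gap of 0.7 kcal/mol, inside that rule's margin of 1.1 kcal/mol. The class's rule on this step: -37.0 kcal/mol plus 3.8 kcal/mol gives -33.2 kcal/mol, which is the computed value to the tenth; on this step the class's rule is the closer of the two.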